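Let us start with what the forecaster has on the board: the two structures, the bonds that change, the level, the medium and the question asked. What it cannot see is any number from the calculation, so we stand where it stood and read the drawing with care.

The step as drawn is `[N-:8]=[N+:7]=[O:6].C[C:3]#[C:1]c1cccnc1>>C[c:3]1[n:8][n:7][o:6][c:1]1-c1cccnc1`. The step drawn here, read from left to right, is a 1,3-dipolar cycloaddition of nitrous oxide to an alkyne. Partner A is `[N-:8]=[N+:7]=[O:6]`, which bears O6, N7 and N8, and partner B is `C[C:3]#[C:1]c1cccnc1`, which bears C1 and C3.

We walk along the chain of partner A: O6 is joined to N7, and N7 to N8. N7 carries the formal plus charge and N8 the formal minus charge. In partner B the triple bond runs between C1 and C3. C1 carries the pyridine ring and C3 carries the methyl group. Two bonds form, O6-C1 and N8-C3, and a ring of five atoms closes. Going round the product ring we pass C3, N8, N7, O6 and C1.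

Now we follow the forecaster's thinking, beginning with the barrier. The forecaster judged nitrous oxide to be a reluctant dipole. Bending it should cost a great deal, and pushing electron density out of its pi system should cost more. The forecaster thought the alkyne would be only a moderate partner. It reasoned that the methyl group would donate weakly and that the pyridyl ring would withdraw weakly, so neither end of the triple bond should be strongly polarised. The forecaster concluded that both points would push the barrier up.

Next come the two forming bonds. The forecaster expected them to be unequal. It reasoned, probably mistakenly, that N8 would be the nucleophilic end of the dipole and would carry most of the frontier density; in nitrous oxide the nucleophilic end is usually taken to be the oxygen. On the forecaster's premise, N8-C3 should be the well-advanced bond at the saddle point. On the same premise, O6 would be the electrophilic end (a role that probably belongs to the terminal nitrogen instead), and its bond to C1 should trail. The forecaster argued that the pyridyl ring would stabilise partial charge at C1, and that a longer carbon-oxygen bond could be tolerated there.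

That leaves the look of the saddle point. The forecaster reasoned that the step would release only a moderate amount of energy and that bonding at the saddle point would be considerable. It concluded that the transition state would sit midway along the path and would look like neither the reactants nor the product.

Now we ask the calculation, one item at a time. The setting, unless another is named: electronic energy, ωB97M-V/def2-TZVP//B3LYP-D3(BJ)/def2-SVP, the gas phase, with a barrier measured from the complex of the two partners. The path runs in one stage.

Let us split the climb into the deformation of each partner and what their contact gives back. The 29.9 kcal/mol of electronic energy to distort partner A, the 11.8 kcal/mol of electronic energy to distort partner B and the electronic interaction energy of -17.2 kcal/mol between them add up to the barrier of 24.5 kcal/mol in electronic energy above the separated molecules at B3LYP-D3(BJ)/def2-SVP in the gas phase.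

The number we have been waiting for is a 32.8 kcal/mol barrier above the complex of the two partners, in electronic energy at ωB97M-V/def2-TZVP//B3LYP-D3(BJ)/def2-SVP in the gas phase. The blind forecast of 27.5 kcal/mol for the barrier in electronic energy above the complex of the two partners at ωB97M-V/def2-TZVP//B3LYP-D3(BJ)/def2-SVP in the gas phase proved 5.3 kcal/mol too low. The whole step comes to a -41.2 kcal/mol reaction energy between the minima at the two ends of the path, in electronic energy at ωB97M-V/def2-TZVP//B3LYP-D3(BJ)/def2-SVP in the gas phase.

With the energies on the board, we draw the saddle point. The optimised structure has O6-C1 measuring 2.20 Å at the transition state, set against O6-C1 measuring 1.34 Å at the product end of the path. The blind forecast of 2.35 Å for O6-C1 at the transition state proved 0.15 Å too long, which counts as a hit.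

On the nitrogen side of the ring we find N8-C3 measuring 2.02 Å, set against N8-C3 measuring 1.38 Å at the product end of the path. The blind forecast of 2.05 Å for N8-C3 at the transition state proved 0.03 Å too long, which counts as a hit.

We turn to bonding and charge. Charges are IAO charges and bond orders are Wiberg bond orders in the IAO basis, at B3LYP-D3(BJ)/def2-SVP. The bonds already present in the partners stand at O6-N7 with a bond order of 1.43 at the transition state, N7-N8 with a bond order of 2.12 and C1-C3 with a bond order of 2.35.

Which way does charge go between the partners? Partner A has taken up 0.11 e of charge at the transition state, and partner B has given up 0.11 e of charge at the transition state.

For the new bonds we have O6-C1 with a bond order of 0.25 at the transition state and N8-C3 with a bond order of 0.38. How far have they come? O6-C1 has covered 22% of the way to its product bond order, and N8-C3 has covered 30% of the way to its product bond order. The two forming bonds have made 26% of their change in bond order on average. The blind forecast that the transition state would be central does not hold: the transition state is early.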